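`F[C:6]([CH:9]=[CH2:8])=[CH2:2].N#CCOC(=O)[CH:7]=[CH2:1]`

Six atoms make up the ring in which the bonds change at the transition state: C1, C2, C6, C9, C8 and C7. The fluoro member shows the layout: `F[C:6]([CH:9]=[CH2:8])=[CH2:2].N#CCOC(=O)[CH:7]=[CH2:1]>>N#CCOC(=O)[C@@H:7]1[CH2:8][CH:9]=[C:6](F)[CH2:2][CH2:1]1`. In all five members two new bonds form, C8-C7 and C2-C1. C9-C6 rises to a double bond, while C8-C9, C6-C2 and C7-C1 each drop to a single bond. The partner stays the same throughout: `[CH2:1]=[CH:7]C(=O)OCC#N`, with the ester group on C7, C1 as its methylene end, and a cyano group on the alcohol side of the ester.

What varies is the group on C6, an inner carbon of the diene and itself one of the six ring atoms. C6 is bonded directly to C2, the end that meets C1, while C9 stands between C6 and C8, the end that meets C7. Three members carry a halogen straight on C6: fluoro `[CH2:8]=[CH:9][C:6](=[CH2:2])F`, chloro `[CH2:8]=[CH:9][C:6](=[CH2:2])Cl` and bromo `[CH2:8]=[CH:9][C:6](=[CH2:2])Br`. Two put a carbon there: methyl `[CH2:8]=[CH:9][C:6](=[CH2:2])C` and trifluoromethyl `[CH2:8]=[CH:9][C:6](=[CH2:2])C(F)(F)F`. In the product the group stays on C6, now part of the C9-C6 double bond, as in `N#CCOC(=O)[C@@H]1CC=C(F)CC1`.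

Open questions for later me: how high is the barrier for each group, and what else shifts from one member to the next?

Energies now. Unless something else is named, an energy here is an electronic energy at ωB97M-V/def2-TZVP on geometries from B3LYP-D3(BJ)/def2-SVP in the gas phase, and a barrier is counted from the separated molecules. Fluoro and trifluoromethyl go side by side: the barrier in electronic energy above the separated molecules at ωB97M-V/def2-TZVP//B3LYP-D3(BJ)/def2-SVP in the gas phase for the trifluoromethyl member, 13.3 kcal/mol, is lower than that for the fluoro member, 15.2 kcal/mol. Chloro and methyl make the next pair: the barrier in electronic energy above the separated molecules at ωB97M-V/def2-TZVP//B3LYP-D3(BJ)/def2-SVP in the gas phase for the chloro member, 14.3 kcal/mol, and that for the methyl member, 13.6 kcal/mol, are about the same. That leaves bromo, with a barrier of 14.2 kcal/mol in electronic energy above the separated molecules at ωB97M-V/def2-TZVP//B3LYP-D3(BJ)/def2-SVP in the gas phase for the bromo member. Across all five, the calculation gives a range of 1.9 kcal/mol between the lowest and the highest value of the barrier in electronic energy above the separated molecules at ωB97M-V/def2-TZVP//B3LYP-D3(BJ)/def2-SVP in the gas phase in the series.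

What else changes from member to member? One quantity at a time, beginning with the reaction energy. The fluoro member has a reaction energy of -47.1 kcal/mol in electronic energy between the separate, relaxed molecules of the two sides at ωB97M-V/def2-TZVP//B3LYP-D3(BJ)/def2-SVP in the gas phase for the fluoro member. Trifluoromethyl comes with a reaction energy of -50.5 kcal/mol in electronic energy between the separate, relaxed molecules of the two sides at ωB97M-V/def2-TZVP//B3LYP-D3(BJ)/def2-SVP in the gas phase for the trifluoromethyl member. The chloro diene has a reaction energy of -47.9 kcal/mol in electronic energy between the separate, relaxed molecules of the two sides at ωB97M-V/def2-TZVP//B3LYP-D3(BJ)/def2-SVP in the gas phase for the chloro member. Methyl shows a reaction energy of -47.4 kcal/mol in electronic energy between the separate, relaxed molecules of the two sides at ωB97M-V/def2-TZVP//B3LYP-D3(BJ)/def2-SVP in the gas phase for the methyl member. Bromo carries a reaction energy of -48.4 kcal/mol in electronic energy between the separate, relaxed molecules of the two sides at ωB97M-V/def2-TZVP//B3LYP-D3(BJ)/def2-SVP in the gas phase for the bromo member.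

Next, the atoms themselves. Bond orders are Wiberg bond orders in the IAO basis and charges are IAO charges, at B3LYP-D3(BJ)/def2-SVP. C2 is bonded straight to C6, the place of the varied group. What charge does C2 carry at the saddle point in each member? In rising order of the charge on C2 at the transition state: the fluoro member, -0.30 e; the bromo member, -0.26 e, and the chloro member, -0.26 e, and the methyl member, -0.26 e, and the trifluoromethyl member, -0.24 e, about the same.

Then the two new bonds. Which of them has come further at the saddle point, and does the group on C6 alter the distances? The optimised fluoro structure has 2.56 Å for C8-C7 and 2.05 Å for C2-C1 at the transition state of the fluoro member, and the trifluoromethyl one has 2.52 Å for C8-C7 and 2.09 Å for C2-C1 at the transition state of the trifluoromethyl member. The remaining three show 2.55 Å for C8-C7 and 2.05 Å for C2-C1 at the transition state of the chloro member, 2.56 Å for C8-C7 and 2.04 Å for C2-C1 at the transition state of the methyl member and 2.55 Å for C8-C7 and 2.06 Å for C2-C1 at the transition state of the bromo member.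

Distances are one measure, bond orders another. On that count, C8-C7 stands at 22% of its change in bond order at the transition state of the fluoro member, and C2-C1 stands at 47% of its change in bond order. Set beside that, C8-C7 stands at 23% of its change in bond order at the transition state of the trifluoromethyl member, and C2-C1 stands at 44% of its change in bond order.

Where on the path does the saddle point stand? The transition state is early in all five members.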